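`Cl[C:3]1=[CH:8][CH2:2][C:5](=[O:9])[CH2:7]1>>[O+:9]#[C-:5].Cl[C:3]([CH:8]=[CH2:2])=[CH2:7]`

`Brc1ccc([C:3]2=[CH:8][CH2:2][C:5](=[O:9])[CH2:7]2)cc1>>[O+:9]#[C-:5].Brc1ccc([C:3]([CH:8]=[CH2:2])=[CH2:7])cc1`

Taken from left to right as drawn, the one reaction is a cheletropic loss of carbon monoxide from a cyclic ketone to a diene and so is the other.

The chloro member carries a chlorine atom on C3 where the 4-bromophenyl member carries a 4-bromophenyl group. Each left-hand side is one molecule, a five-membered cyclic ketone with one carbon-carbon double bond in the ring. Each right-hand side is two molecules, carbon monoxide and an open-chain diene. C2-C5 and C7-C5 break in both reactions; the right-hand side has no ring through C5, and C5 is bonded to O9 alone. C5-O9 rises to a triple bond, with a negative formal charge on C5 and a positive one on O9. C2-C8 rises to a double bond, and so does C3-C7, while C8-C3 drops to a single bond. The diene chain runs C2, C8, C3, C7, with C2 and C7 as its methylene ends. The changed group sits on C3 on both sides, so it stands on an atom whose bonds change. On the left-hand side C3 is next to C7 and C8 and two bonds from C5; on the right-hand side it is an inner carbon of the diene. In the 4-bromophenyl member the group is attached through one benzene ring carbon, and the bromine atom stands on the ring carbon opposite it, further off.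

Reaction energies are ranked with their signs, the more negative being the lower, and not ranked at 1.0 kcal/mol or less apart; the four numbers rest on the structures optimised in the gas phase; either member's reaction energy is a difference between the separate, relaxed molecules of the two sides: right-hand side less left-hand side; neither the kind of energy nor the level changes: each number is an electronic reaction energy at B3LYP-D3(BJ)/def2-SVP. In the gas phase the reaction energy of the chloro member is 28.3 kcal/mol and that of the 4-bromophenyl member 32.0 kcal/mol: the chloro member is lower in reaction energy by 3.7 kcal/mol. In a conductor-like polarizable continuum model of acetonitrile, 30.3 kcal/mol is computed as the reaction energy of the chloro member, 35.0 kcal/mol as that of the 4-bromophenyl member: a difference of 4.7 kcal/mol, and the chloro member lies lower. The difference, the 4-bromophenyl member's reaction energy less the chloro member's, is what a formal exchange would cost or give: the 4-bromophenyl member's reaction forwards together with the chloro member's backwards. Between the gas phase and the conductor-like model of acetonitrile the shifts in reaction energy are +2.0 kcal/mol for the chloro member, +3.0 kcal/mol for the 4-bromophenyl member; that takes the difference from +3.7 kcal/mol to +4.7 kcal/mol: a change of 1.0 kcal/mol. For 320 pairs from 264 reactions of the class, by size, reaction energies shift by 2.3 kcal/mol in the median and differences change by 0.4 kcal/mol; eight in ten differences change by no more than 0.9 kcal/mol; a lower member is named in the gas phase in 192 pairs; in the conductor-like model of acetonitrile that member stays lower in 175, gives way in none, and the call is too close in 17; that count includes this pair. For one more pair from the class, no correction is applied: the difference in the gas phase is taken over in the conductor-like model of acetonitrile, and eight times out of ten that misses by 0.9 kcal/mol or less; of the 192 ranked pairs the ranking survives in 175; the 0.4 kcal/mol of a difference compares with 2.3 kcal/mol for a reaction energy on its own: at least double; the counts compare one setting with the other and give no verdict on the continuum model. This pair: a change of 1.0 kcal/mol in the difference, outside the 0.9 kcal/mol that covers eight pairs in ten; the ranking is the same both times: the chloro member lies lower in the gas phase and in the conductor-like model of acetonitrile.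

How often such an estimate holds was counted on some computed cases of the class; for further cases it may hold less often.

With the geometries unchanged, a better level, ωB97M-V/def2-TZVP, gives gas-phase reaction energies of +24.0 kcal/mol for the chloro member and +26.2 kcal/mol for the 4-bromophenyl member.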